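Student: in `C[B:9](C)[C@H:6]1[CH:1]=[CH:8][CH:4]=[C:3]1c1cccc(C#N)c1` the boron atom B9 can move from C6 to a neighbouring carbon, but which neighbour does it move to, and what barrier does each move have?

Let us begin with the drawing and leave the energies for now. The ring has five carbons. C6 carries B9 with its two methyl groups, and it also carries one hydrogen. C6 has two ring neighbours, and they look quite unlike each other. On one side stands C3, which bears an aryl ring with a cyano group and is double-bonded to C4. On the other side stands C1, which bears a hydrogen and is double-bonded to C8. The fork is therefore plain: boron can go to the carbon with the aryl group or to the carbon with the hydrogen.

Write out the two moves and see what each one asks of the bonds. The shift onto the substituted carbon is `C[B:9](C)[C@H:6]1[CH:1]=[CH:8][CH:4]=[C:3]1c1cccc(C#N)c1>>C[B:9](C)[C@@:3]1(c2cccc(C#N)c2)[CH:6]=[CH:1][CH:8]=[CH:4]1`. Here B9-C3 forms and B9-C6 breaks. C6-C1 rises to a double bond, C4-C8 rises to a double bond, C3-C4 drops to a single bond, and C8-C1 drops to a single bond. In this product C3 carries both boron and the aryl group.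

The shift away from the group is `C[B:9](C)[C@H:6]1[CH:1]=[CH:8][CH:4]=[C:3]1c1cccc(C#N)c1>>C[B:9](C)[C@@H:1]1[CH:6]=[C:3](c2cccc(C#N)c2)[CH:4]=[CH:8]1`. Here B9-C1 forms and B9-C6 breaks. C6-C3 rises to a double bond, C8-C4 rises to a double bond, C1-C8 drops to a single bond, and C4-C3 drops to a single bond. In this product C1 carries boron and its hydrogen, and C3 keeps the aryl group within a double bond.

Each path thus forms one bond to boron and breaks one, and the bond that breaks is shared by both. Three questions are open. What do the two transition states look like? What barrier does each path have? What tells the two transition states apart?

One convention for what comes: by bond order is meant the Wiberg bond order in the IAO basis, by charge the IAO charge, at B3LYP-D3(BJ)/def2-SVP.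

Follow the shift onto the substituted carbon up to its saddle point, where the optimised structure has lengths of 1.77 Å for B9-C3 and 1.87 Å for B9-C6 at the transition state of the shift onto the substituted carbon path. The shift away from the group has, at its own saddle point, lengths of 1.76 Å for B9-C1 and 1.81 Å for B9-C6 at the transition state of the shift away from the group path.

Now for the energies. The level is ωB97M-V/def2-TZVP//B3LYP-D3(BJ)/def2-SVP in the gas phase and the energies are given in electronic energy, unless something else is named; a barrier is counted from the reactant at its lowest located minimum. Both paths start from the same reactant, and the calculation sets them side by side: going from the shift onto the substituted carbon path to the shift away from the group path lowers the barrier in electronic energy above the reactant at its lowest located minimum at ωB97M-V/def2-TZVP//B3LYP-D3(BJ)/def2-SVP in the gas phase by 3.4 kcal/mol, from 7.5 kcal/mol to 4.1 kcal/mol. Of the two routes, the shift away from the group path is favoured over the shift onto the substituted carbon path, of the paths computed.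

What tells the transition states apart? Take the bond that breaks on both paths: B9-C6 at the transition state of the shift away from the group path, 1.81 Å, is shorter than that bond at the transition state of the shift onto the substituted carbon path, 1.87 Å. And where does each saddle point stand along its path? Here the transition state of the shift onto the substituted carbon path is late, and the transition state of the shift away from the group path is central.

What about the charges? The two paths are about the same in the charge on B9 and the charge on C6, all at the transition state. The carbon that receives boron is a different atom on each path, and for that atom the calculation has a charge of -0.07 e on C3 at the transition state of the shift onto the substituted carbon path and a charge of -0.19 e on C1 at the transition state of the shift away from the group path.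

What about the products at the two ends? The reaction energy in electronic energy between the separate, relaxed molecules of the two sides at ωB97M-V/def2-TZVP//B3LYP-D3(BJ)/def2-SVP in the gas phase on the shift onto the substituted carbon path, 5.7 kcal/mol, is higher than that on the shift away from the group path, 1.7 kcal/mol.

How far does the gap hang on the level? The barrier in electronic energy above the reactant at its lowest located minimum at B3LYP-D3(BJ)/def2-SVP in the gas phase on the shift onto the substituted carbon path, 9.7 kcal/mol, is higher than that on the shift away from the group path, 5.3 kcal/mol.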